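`[SH-:6].C[N+:4](C)(C)[CH2:3]c1ccc(C#N)cc1`

Notes on this one, for later use. Two bonds have to change: S6-C3 forms and C3-N4 breaks, and both belong to the same carbon, C3. The reaction as drawn: `[SH-:6].C[N+:4](C)(C)[CH2:3]c1ccc(C#N)cc1>>N#Cc1ccc([CH2:3][SH:6])cc1.C[N:4](C)C`.

Going through the left side. S6 is a lone sulfur carrying one hydrogen and a formal negative charge, a small anion. The other partner is a cation: N4 has four carbon neighbours, three methyl groups and the methylene C3, and it holds the formal positive charge. C3 links N4 to a benzene ring, and the ring has a cyano group para to the ring carbon bearing C3.

Now the right side. C3 is still attached to the ring and now carries S6, which keeps its hydrogen and is neutral there. N4 stands apart with its three methyl groups as a neutral amine. The formal charges balance on both sides: minus and plus on the left, none on the right. The ring and the cyano group are drawn the same on both sides, and the three methyl groups stay on N4 throughout. Only the two bonds at C3 differ between the two sides.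

As drawn, from left to right, this step is a bimolecular nucleophilic substitution at an onium salt by an anion.

Energies next: energies are given in electronic energy at B3LYP-D3(BJ)/ma-def2-SVP (with p functions on hydrogen) in a conductor-like polarizable continuum model of acetonitrile and a barrier is counted from the complex of the two partners, unless something else is named; the geometries were optimised in that medium too. In these notes, by bond order is meant the Wiberg bond order in the IAO basis. Along the path the bonds change in one stage.

The atoms to watch are C3, S6 and N4: once 1% of the stretch of the path in which the bonds change lies behind, the electronic energy at B3LYP-D3(BJ)/ma-def2-SVP (with p functions on hydrogen) in a conductor-like polarizable continuum model of acetonitrile has come to 7.0 kcal/mol above the complex of the two partners; S6-C3 measures 3.00 Å (bond order 0.04), C3-N4 measures 1.61 Å (0.84).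

Where does the transition state for the exchange at C3 lie? The transition state comes at 48% of the stretch of the path in which the bonds change.

How high is the barrier for the exchange at C3? In the calculation it comes out as a barrier of 21.4 kcal/mol at B3LYP-D3(BJ)/ma-def2-SVP (with p functions on hydrogen) in a conductor-like polarizable continuum model of acetonitrile, in electronic energy, above the complex of the two partners. The same saddle at C3 carries a barrier of 27.5 kcal/mol at ωB97M-V/def2-TZVP//B3LYP-D3(BJ)/ma-def2-SVP (with p functions on hydrogen) in a conductor-like polarizable continuum model of acetonitrile, in electronic energy, above the complex of the two partners.

Taking S6-C3 and C3-N4 as a pair, how far have the bond changes come at the transition state? Judged by how far the bond changes have come at the transition state, 51% on average (under 40% early, over 60% late), the transition state is central; the per cent of the stretch says where it lies on the way, which is another measure.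

Back to C3 and its two bonds: once 95% of the stretch of the path in which the bonds change lies behind, the electronic energy at B3LYP-D3(BJ)/ma-def2-SVP (with p functions on hydrogen) in a conductor-like polarizable continuum model of acetonitrile has come to 7.1 kcal/mol above the complex of the two partners; S6-C3 measures 2.04 Å (bond order 0.88), C3-N4 measures 2.63 Å (0.04). From the point at 95% of that stretch the energy has 8.5 kcal/mol yet to fall to the minimum at the product end of the path. The calculation gives the step a -1.4 kcal/mol reaction energy at B3LYP-D3(BJ)/ma-def2-SVP (with p functions on hydrogen) in a conductor-like polarizable continuum model of acetonitrile, in electronic energy, between the minima at the two ends of the path.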